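Which groups sit on or next to the reacting atoms of `CC(=O)[N-:4][N+:9](C)=[CH2:1].CC(=O)[C:5](C)=[CH2:6]>>CC(=O)[N:4]1[N:9](C)[CH2:1][CH2:6][C@:5]1(C)C(C)=O`?

The step drawn here, read from left to right, is a 1,3-dipolar cycloaddition of an azomethine imine to an alkene.

What does the azomethine imine carry? N4 bears an acetyl group and the formal negative charge. Its neighbour N9 bears a methyl group and the formal positive charge, and a double bond joins N9 to C1, a methylene end.

What does the alkene carry? C5 bears a methyl group and an acetyl group. Its double bond runs to C6, the other methylene end.

Which bonds change? C1-C6 forms between the two methylene ends. N4-C5 forms between the negatively charged nitrogen and the alkene carbon that bears the two groups. C1-N9 drops to a single bond, and so does C6-C5.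

What is new in the product? A five-membered ring now holds N4, N9, C1, C6 and C5, and both formal charges are gone. C5 has become a quaternary stereocentre, bearing N4, C6, the methyl group and the acetyl group.

Geometries from B3LYP-D3(BJ)/def2-SVP; on them electronic energies in the gas phase, barriers from the separated molecules. The transition state computed for this step is the exo one. This step's barrier reads 3.2 kcal/mol at B3LYP-D3(BJ)/def2-SVP and 8.2 kcal/mol at B3LYP-D3(BJ)/def2-TZVP, a move by +5.0 kcal/mol. Among the 339 steps of its class computed alike the median move is +4.9 kcal/mol; between +3.8 kcal/mol and +6.1 kcal/mol lie eight of ten: this step lies inside that span. For a next step computed alike expect the barrier at B3LYP-D3(BJ)/def2-TZVP within 1.2 kcal/mol of its barrier at B3LYP-D3(BJ)/def2-SVP plus the class's median: the sum lay that near in eight of ten or more of the steps counted. Left as they are, this step's two barriers are 5.0 kcal/mol apart; counting the median in, the sum is 8.1 kcal/mol, the distance 0.1 kcal/mol: within the allowance. This step is itself among the 339 steps counted.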